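Note to self, on what "the barrier" means for one saddle point. The ring where the bonds change has five atoms, and `CC(C)/[CH:4]=[S+:9]/[O-:3].[CH2:8]=[CH2:7]>>CC(C)[C@@H:4]1[S:9][O:3][CH2:7][CH2:8]1` shows them: C4, S9 and O3 from `CC(C)/[CH:4]=[S+:9]/[O-:3]`, C8 and C7 from `[CH2:8]=[CH2:7]`. The isopropyl group stands on C4, outside the ring. Reading the two sides, C4-C8 is a new bond and O3-C7 is a new bond, so the ring closes. C4-S9 drops to a single bond, and so does C8-C7. The formal charges on S9 and O3 are gone on the right-hand side.

As drawn, from left to right, this step is a 1,3-dipolar cycloaddition of a sulfine (a thiocarbonyl oxide) to an alkene.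

Three things are open. How high is the saddle point? From which starting point is that height counted? How does the number move when the same geometries go to other levels of theory?

Before any number, the convention: energies are given in electronic energy at ωB97M-V/def2-TZVP//B3LYP-D3(BJ)/def2-SVP in the gas phase, unless something else is named, and a barrier is counted from the separated molecules. On that count the step has a 20.7 kcal/mol barrier in electronic energy above the separated molecules at ωB97M-V/def2-TZVP//B3LYP-D3(BJ)/def2-SVP in the gas phase.

That zero has the two molecules apart from each other. Once the two partners have met, the same saddle point carries a 22.8 kcal/mol barrier in electronic energy above the complex of the two partners at ωB97M-V/def2-TZVP//B3LYP-D3(BJ)/def2-SVP in the gas phase.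

Now the distance between the two zeros, taken at the level of the geometries. Counted from the complex of the two partners the barrier in electronic energy at B3LYP-D3(BJ)/def2-SVP in the gas phase is 4.7 kcal/mol higher than counted from the separated molecules. Keep basis-set superposition in mind: with a double-zeta basis, partners that sit close use each other's basis functions, so the complex and the saddle point both come out a few kcal/mol too low relative to the separated molecules.

Next comes the level of theory, where I keep the geometries and swap only the energy evaluation. Side by side, keeping the structures of the saddle point and of the minima on both sides as B3LYP-D3(BJ)/def2-SVP gave them, the barrier in electronic energy above the separated molecules in the gas phase is 10.0 kcal/mol at B3LYP-D3(BJ)/def2-SVP, 10.2 kcal/mol at B3LYP-D3(BJ)/6-31G(d), 12.8 kcal/mol at M06-2X/6-31G(d), 17.2 kcal/mol at ωB97X-D/6-311+G(d,p) and 20.7 kcal/mol at ωB97M-V/def2-TZVP. Now each shift on its own, starting with the basis-set neighbour: set against B3LYP-D3(BJ)/def2-SVP, B3LYP-D3(BJ)/6-31G(d)//B3LYP-D3(BJ)/def2-SVP moves the barrier, counted from the separated molecules, by 0.2 kcal/mol, which counts as about the same, both in electronic energy in the gas phase. Next, set against B3LYP-D3(BJ)/def2-SVP, M06-2X/6-31G(d)//B3LYP-D3(BJ)/def2-SVP raises the barrier, counted from the separated molecules, by 2.8 kcal/mol, both in electronic energy in the gas phase. Then, set against B3LYP-D3(BJ)/def2-SVP, ωB97X-D/6-311+G(d,p)//B3LYP-D3(BJ)/def2-SVP raises the barrier, counted from the separated molecules, by 7.2 kcal/mol, both in electronic energy in the gas phase.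

Last, where the step leads: `CC(C)[C@H]1CCOS1`, with the ring closed. This path has a reaction energy of -40.7 kcal/mol in electronic energy between the minima at the two ends of the path at B3LYP-D3(BJ)/def2-SVP in the gas phase. The same path shows a reaction energy of -33.8 kcal/mol in electronic energy between the minima at the two ends of the path at ωB97M-V/def2-TZVP//B3LYP-D3(BJ)/def2-SVP in the gas phase.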